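The groups on and next to the reacting atoms can be read off the drawn reaction, `C[N-:1][N+:7]#[C:3]C(F)(F)F.Fc1cc(F)cc([C:6]#[N:9])c1>>C[n:1]1[n:7][c:3](C(F)(F)F)[n:9][c:6]1-c1cc(F)cc(F)c1`. The step drawn here, read from left to right, is a 1,3-dipolar cycloaddition of a nitrile imine to a nitrile. The nitrile imine `C[N-:1][N+:7]#[C:3]C(F)(F)F` offers a chain of three reacting atoms: N1, N7 and C3. Its terminal nitrogen N1 bears a methyl group and the formal negative charge. The central nitrogen N7 bears the formal positive charge and no substituent. The terminal carbon C3, joined to N7 by a bond drawn triple, bears a trifluoromethyl group. The nitrile `[N:9]#[C:6]c1cc(F)cc(F)c1` brings two reacting atoms, C6 and N9, also joined by a bond drawn triple. C6 is attached to a benzene ring that carries two fluorine atoms, each meta to the cyano group, and N9 has no substituent. Two bonds form between the molecules: C3-N9 joins the carbon end of the nitrile imine to the nitrile nitrogen, and N1-C6 joins the nitrogen end to the nitrile carbon. C3-N7 and N9-C6, drawn triple in the reactants, are ring bonds of the product. That product is a neutral five-membered ring of three nitrogen atoms and two carbon atoms, in which N1 bears the methyl group, C3 the trifluoromethyl group and C6 the difluorophenyl ring. Both barriers count from the separated molecules, at B3LYP-D3(BJ)/def2-SVP in the gas phase, with geometries and harmonic frequencies of that level; in this class two molecules meet at the saddle point. The energy that vibrations keep at absolute zero, the zero-point energy, differs between starting point and saddle point: that difference is added to the electronic barrier. This step has an electronic barrier of 4.0 kcal/mol; with zero-point energy it stands at 4.5 kcal/mol: a correction of +0.5 kcal/mol. Over 39 counted steps of the class: a median correction of +0.8 kcal/mol, +0.5 kcal/mol to +1.3 kcal/mol for four in five; this step's correction lies at the lower end of that range. To estimate a further step of this class, add 0.8 kcal/mol to its electronic barrier and expect to be within 0.5 kcal/mol, as for at least four in five counted steps. For this step the sum is 4.8 kcal/mol, the computed barrier 4.5 kcal/mol: a gap of 0.3 kcal/mol, inside the margin.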